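Look with me at the drawing, and start with what sits on the reacting atoms: `Cl[C:6]#[N+:8][O-:5].CC(C)N(C)[C:3]#[N:7]>>CC(C)N(C)[c:3]1[o:5][n:8][c:6](Cl)[n:7]1`. What does C6 carry? A chlorine atom, and that is its one substituent; C6 is joined by a triple bond to N8, and N8 in turn carries O5. The formal charges stand on that pair: plus on N8, minus on O5. What does C3 carry? An amino nitrogen, and that nitrogen bears a methyl group and an isopropyl group and no hydrogen. C3 is joined by a triple bond to N7, and N7 carries nothing else: it is the end atom of the cyano group. You therefore have a chlorine atom on one reacting carbon and a fully substituted amino group on the other.

The step drawn here, read from left to right, is a 1,3-dipolar cycloaddition of a nitrile oxide to a nitrile.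

Now let us go through it. Your two partners are the nitrile oxide `[O-:5][N+:8]#[C:6]Cl` and the nitrile `CC(C)N(C)[C:3]#[N:7]`. Which bonds must form? Two of them. C6-N7 forms, a new bond from the carbon of the nitrile oxide to the nitrogen of the cyano group. O5-C3 forms, a new bond from the oxygen of the nitrile oxide to the carbon of the cyano group. Does anything break? No bond is drawn as broken: every atom stays attached to the neighbours it had. C6-N8 and N7-C3 are triple as drawn in the reactants, and in the product they are bonds of a ring, no longer triple. What do you end up with? The product is `CC(C)N(C)[c:3]1[n:7][c:6](Cl)[n:8][o:5]1`, and it carries no formal charges. Walk around its ring and you pass O5, N8, C6, N7 and C3, and from C3 you come back to O5. The chlorine atom is still on C6, and the amino group with its methyl and isopropyl groups is still on C3. At the saddle point, the reacting atoms form a ring of five atoms.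

A bond's progress is the share made of its change in Wiberg bond order from end to end of the path; the energies, electronic, in the gas phase, at B3LYP-D3(BJ)/def2-SVP, count from the complex of the two partners. The barrier comes to 12.8 kcal/mol, the reaction energy to -64.9 kcal/mol. The saddle point in numbers: C6-N7 2.04 Å (bond order 0.29) and O5-C3 2.51 Å (bond order 0.14). There the two forming bonds have come 17% of their way on the mean; in its class, 59 steps computed alike, the median is 21% and eight of ten lie between 19% and 23%: this step lies under the lower end of that span. Cut in two at their median reaction energy, -52.5 kcal/mol, these steps part so: the more downhill half has its saddle points at a median of 20%, the other half at 22%: in this class the bonds have come less far at the saddle points of the more downhill steps; this step is of the more downhill half. Three classes computed alike, in the order of their median reaction energies, each with that median and with the median of how far the bonds have come at its saddle points: this step's own class, 59 steps: -52.5 kcal/mol, 21%; 251 steps of the kind a [2+2] cycloaddition of two ketenes to a 4-alkylidene beta-lactone (the diketene type): -30.7 kcal/mol, 33%; 81 steps of the kind a four-centre beta-elimination of a 2-substituted ethylsilane: -6.6 kcal/mol, 54%. Eight of ten or more of the steps of this step's class keep within 2 points of its median; allow for as much on a next step of the class; less far the more downhill that next step is.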